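Which bonds change in the step `C/[N+:7]([CH2-:9])=[CH:5]/[C:8](C)=O.CO[C:1](C)=[CH2:2]>>CO[C@@:1]1(C)[CH2:9][N:7](C)[C@@H:5]([C:8](C)=O)[CH2:2]1`, and how high is its computed barrier?

As drawn, from left to right, this step is a 1,3-dipolar cycloaddition of an azomethine ylide to an alkene.

In the ylide, C5 bears one hydrogen and an acetyl group, whose carbonyl carbon is C8, and a double bond joins C5 to N7. N7 carries a methyl group and the formal positive charge. C9, bonded to N7, is a methylene end with the formal negative charge. In the alkene, C1 bears a methoxy group and a methyl group, and C2 is a methylene end. Two bonds form. C5-C2 closes between the acetyl-bearing carbon of the ylide and the methylene end of the alkene. C9-C1 closes between the methylene end of the ylide and the methoxy-bearing carbon of the alkene. C2-C1 drops to a single bond. The product is a pyrrolidine, a ring of five atoms with no formal charge on any of them. N7 ends with three single bonds, to C5, C9 and its methyl group. C1 and C5 are the two stereocentres of the product as drawn.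

A barrier is counted from the separated molecules; one level serves throughout, B3LYP-D3(BJ)/def2-SVP, and the energies are electronic; the geometries are those optimised in the gas phase, and a solvent model enters by single-point energies on them. From the gas phase to a conductor-like polarizable continuum model of acetonitrile this step's barrier goes from 7.7 kcal/mol to 10.9 kcal/mol, and the shift is +3.2 kcal/mol. Looking at all 168 counted steps of this class, a median shift of +2.4 kcal/mol is found, and a span of +1.6 kcal/mol to +3.5 kcal/mol for eight of ten; this step is one of the counted; it lies within that span. Turning to a further step of this class, its barrier in the gas phase plus 2.4 kcal/mol stands for the one in the conductor-like model of acetonitrile, in most cases within 1.1 kcal/mol, the span's greatest distance from the median; the margin is on the shift alone, not on how true the continuum model is. For the step at hand, 7.7 kcal/mol plus 2.4 kcal/mol gives 10.1 kcal/mol; computed in the conductor-like model of acetonitrile, the barrier is 10.9 kcal/mol, a distance of 0.8 kcal/mol, inside the margin; with nothing added the gap would be 3.2 kcal/mol.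

How often such an estimate holds was counted on some computed cases of the class; for further cases it may hold less often.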